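The groups on the reacting atoms can be read straight off the drawing: `C[S:3][O:9][C@H:1](c1c(F)c(F)c(F)c(F)c1F)[C:2]#[CH:5]>>C[S@@:3]([CH:5]=[C:2]=[CH:1]c1c(F)c(F)c(F)c(F)c1F)=[O:9]`. As drawn, from left to right, this step is a [2,3]-sigmatropic rearrangement of a propargylic sulfenate to an allenyl sulfoxide.

In the reactant `[CH:5]#[C:2][C@H:1]([O:9][S:3]C)c1c(F)c(F)c(F)c(F)c1F`, S3 carries a methyl group and a single bond to O9, and it has no other neighbour. O9 links S3 to C1. C1 bears one hydrogen, a pentafluorophenyl ring, O9 and C2, and it is drawn with a defined configuration. The ring on C1 has six carbons: five carry a fluorine and the sixth is joined to C1. C2 is the inner carbon of the alkyne and bears no hydrogen, with C1 and C5 as its only neighbours. C5 is the outer end of the alkyne and bears one hydrogen. S3 and C5 are separate in the reactant, and they are the two atoms that must become bonded.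

Five bonds change. C5-S3 forms and C1-O9 breaks. C2-C1 rises to a double bond, O9-S3 rises to a double bond, and C5-C2 drops from a triple to a double bond. At the saddle point the reacting atoms S3, O9, C1, C2 and C5 form a ring of five atoms.

The product `C[S@:3](=[O:9])[CH:5]=[C:2]=[CH:1]c1c(F)c(F)c(F)c(F)c1F` is an allene running through C5, C2 and C1. Its S3 now bears the methyl group, a double bond to O9 and the new bond to C5, and S3 is drawn with a defined configuration. The oxygen is now bonded to sulfur alone.

Barriers from the reactant at its lowest located minimum, in electronic energy, in the gas phase, on geometries optimised at B3LYP-D3(BJ)/def2-SVP. This step's barrier reads 22.3 kcal/mol at M06-2X/def2-TZVP and 21.3 kcal/mol at ωB97M-V/def2-TZVP, a move by -1.0 kcal/mol. The class's own record, 42 steps computed alike: a median move of -1.7 kcal/mol, eight of ten from -2.4 kcal/mol to -1.3 kcal/mol: this step lies over the upper end of that span. In eight of ten or more of these steps the class's median, added to the barrier at M06-2X/def2-TZVP, gave the barrier at ωB97M-V/def2-TZVP to within 0.7 kcal/mol: on a next step of the class computed alike allow for that much. This step's own sum, 20.6 kcal/mol, misses its barrier at ωB97M-V/def2-TZVP by 0.7 kcal/mol: within the allowance; that allowance is the span's longer side: a step can lie beyond the nearer end of the span and within the allowance; without the median added the miss is 1.0 kcal/mol; this step is one of the 42 steps counted.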